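`COC(=O)[CH2:1][C:4]1([S@@:3](C)=[O:6])CCCC1`

H1-O6, H1-C1 and C4-S3 are the bonds made and broken in `COC(=O)[CH2:1][C:4]1([S@@:3](C)=[O:6])CCCC1>>COC(=O)[CH:1]=[C:4]1CCCC1.C[S:3][OH:6]`. The step drawn here, read from left to right, is a sulfoxide syn elimination. Left side, one molecule: a methyl ester whose carbonyl carbon is attached to C1, a methylene carbon carrying H1 and one other hydrogen. The molecule holds one carbocycle, with five carbons in the ring. C1 is bonded to C4, a ring member with no hydrogen: its four neighbours are C1, S3 and two ring carbons. S3 bears a methyl group and O6, with the sulfur-oxygen bond drawn double, and S3 is drawn as a stereocentre. Right side, two molecules. One is an unsaturated methyl ester with a single hydrogen on C1, where C1-C4 rises to a double bond that lies outside the ring. The other is methanesulfenic acid: a methyl group on S3, a sulfur-oxygen bond now drawn single, and the former H1 on O6. Going from left to right, H1 passes from C1 to O6, so H1-O6 is the one new sigma bond. H1-C1 breaks, and C4-S3 breaks, which separates the sulfur fragment from the ring. Both levels are run on one set of geometries, from B3LYP-D3(BJ)/def2-SVP; reaction energies are differences between the separate, relaxed molecules of the two sides; the energies are electronic, in the gas phase. This step's reaction energy is 8.7 kcal/mol at B3LYP-D3(BJ)/def2-SVP and 12.3 kcal/mol at B3LYP-D3(BJ)/def2-TZVP; the shift is +3.6 kcal/mol. Among the 121 steps counted for this class, the shift has its median at +4.7 kcal/mol; +2.9 kcal/mol to +6.1 kcal/mol holds eight of ten; among those counted, this step lies inside that span. On a further step of the class, add 4.7 kcal/mol to the value at B3LYP-D3(BJ)/def2-SVP, and the result estimates that step's reaction energy at B3LYP-D3(BJ)/def2-TZVP, with a margin of 1.8 kcal/mol, as far as that span reaches from the median; the margin tells how well the one level can stand in for the other in this class, not how accurate either is. Worked on this step, 8.7 kcal/mol plus 4.7 kcal/mol makes 13.4 kcal/mol; the calculation at B3LYP-D3(BJ)/def2-TZVP has 12.3 kcal/mol; the two values lie 1.1 kcal/mol apart, inside the margin; the rule aside, 3.6 kcal/mol separates the value at B3LYP-D3(BJ)/def2-SVP from the value at B3LYP-D3(BJ)/def2-TZVP.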